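What becomes of these two molecules in this step, bond by bond?

Begin with the groups on the reacting atoms in the drawn reaction, `C[C:2](=[O:1])[CH:10]=[C:4]=[O:3].FC[C:9]#[CH:6]>>C[c:2]1[o:1][c:9](CF)[cH:6][c:4](=[O:3])[cH:10]1`: a methyl group sits on C2, and a fluoromethyl group sits on C9. As drawn, from left to right, this step is a [4+2] cycloaddition of an alpha-oxoketene with an alkyne to a 4H-pyran-4-one.

On the left stands `C[C:2](=[O:1])[CH:10]=[C:4]=[O:3]`, the alpha-oxoketene: C2 carries the ketone oxygen O1 and is joined through C10, which bears one hydrogen, to the ketene carbon C4, which carries O3. Beside it stands `[CH:6]#[C:9]CF`, a terminal alkyne: C6 bears the hydrogen at the open end, and C9 is the inner carbon of the triple bond. The product, `Cc1cc(=O)cc(CF)o1`, is one molecule with a six-membered ring that holds one oxygen.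

Two bonds are new on the product side: O1-C9 joins the ketone oxygen to the alkyne carbon with the fluoromethyl group, and C4-C6 joins the ketene carbon to the alkyne carbon with the hydrogen. No drawn bond breaks. O1-C2 drops to a single bond, and C2-C10 rises to a double bond. C10-C4 drops to a single bond. C9-C6, triple on the left, is a double bond in the ring. O3 stands on C4 outside the ring, and O1 is the ring oxygen.

Each reaction energy is taken between the separate, relaxed molecules of the two sides; the comparison is of electronic energies in the gas phase; only the level of the energy changes: the geometries are those of B3LYP-D3(BJ)/def2-SVP. At B3LYP-D3(BJ)/def2-SVP this step's reaction energy is -65.7 kcal/mol; at ωB97M-V/def2-TZVP it is -59.1 kcal/mol; the shift is +6.6 kcal/mol. Over 277 counted steps of this class, shifts run from +4.5 kcal/mol to +7.2 kcal/mol in eight cases of ten, with a median of +6.0 kcal/mol; this step, one of those counted, lies inside that span. Given a further step of the class, add 6.0 kcal/mol to the value at B3LYP-D3(BJ)/def2-SVP, and the result estimates its reaction energy at ωB97M-V/def2-TZVP, usually to within 1.5 kcal/mol (how far the span above reaches from its median); it is the shift's spread that the margin measures: how near either level comes to the true value is another matter. Applied to this step, the rule turns -65.7 kcal/mol into -59.7 kcal/mol (plus 6.0 kcal/mol); the calculation at ωB97M-V/def2-TZVP has -59.1 kcal/mol, a gap of 0.6 kcal/mol, inside the margin.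

How often such an estimate holds was counted on some computed cases of the class; for further cases it may hold less often.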